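`O=C(NC1CCCCC1)c1o[c:7](-[c:10]2c(Cl)cc(Cl)c[cH:6]2)[c:1](-[c:4]2[c:2]([Cl:3])cc(Cl)c[cH:8]2)[n:5]1`

The core of this molecule is an oxazole. Its C1 carries a dichlorophenyl ring through the C4-C1 bond, its C7 carries a second dichlorophenyl ring through the C7-C10 bond, and the carbon between the ring oxygen and N5 carries an amide whose nitrogen holds a cyclohexane ring. `O=C(NC1CCCCC1)c1o[c:7](-[c:10]2c(Cl)cc(Cl)c[cH:6]2)[c:1](-[c:4]2[c:2]([Cl:3])cc(Cl)c[cH:8]2)[n:5]1` The start and the end are drawn alike, with every bond left in place. The ring that moves is the one on C1, turning about C4-C1 with the oxazole as its anchor. The step is a rotation about the bond between two aromatic rings, by way of the flat form. Next to the axis, C7 bears an aryl ring, N5 is bare, C2 bears a chlorine and C8 bears a hydrogen. The source of geometries and energies is the neural network potential OrbMol v2. Going through the plane brings C2 past N5 and C8 past C7.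

Working from the drawing alone, the forecaster judged that the oxazole splayed its outer bonds, which kept the chlorine from a severe collision with the ring nitrogen, though its electron density still pressed unfavourably on the nitrogen lone pair. That contact looked like the lesser penalty, and the forecaster gave greater weight to the other side, where H8 ran into C7 and the ipso carbon C10 of the neighbouring ring, itself carrying an ortho chlorine. The neighbour seemed able to relieve this by turning almost perpendicular to the oxazole while the substituents on C1 and C7 bent apart, absorbing part of the strain. Conjugation between the oxazole and the moving ring was expected to win a little energy back at the flat geometry, which pulled the barrier down further. The forecaster also reasoned that the vicinal aryl rings could not share a plane, and that the ortho chlorine pushed the moving ring well out of it at the start, with the neighbour turned as well. All this pointed to a moderate barrier, far below that of the opposite flat form, where the chlorine faced the neighbouring aryl ring.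

The potential was trained to reproduce ωB97M-V/def2-TZVPD results. How far does the moving ring swing on its way across? The angle between the two ring planes moves from about 55° through 3° at the top to about 55°, and the torsion C2-C4-C1-C7 is -177° at the top. On the twist at the start the forecaster said 52°, which is about 3° too narrow. How tight does the passage get? At the top, where C2 meets N5, Cl3···N5 is down to 2.92 Å, and at the top, where C8 meets C7, H8···C10 is down to 2.38 Å. C4-C1 goes from 1.47 Å at the outset to 1.48 Å at the top and to 1.47 Å at the finish. C7-C10 turns as well on the way. What does the crossing cost? Gas-phase electronic energy is meant, and barriers count from the starting form, unless said otherwise. The path crosses a saddle point 5.3 kcal/mol above the start in electronic energy, and the thermal count gives 5.9 kcal/mol as the free energy of activation at 298 K (low modes after Grimme). Only one starting conformer was followed. For the barrier in electronic energy the guess was 6.5 kcal/mol, 1.2 kcal/mol too high. The end lies at 0.8 kcal/mol in electronic energy against the start, which counts as level, and in free energy at 298 K the end lies at 0.3 kcal/mol against the start. A second flat form, C2 beside C7, was left out.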